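In the nitrone `C/[N+:7]([O-:6])=[CH:2]/c1ccccc1Cl` the carbon C2 bears a hydrogen and a chlorophenyl group, with the chlorine on the ring position next to the point of attachment. Its neighbour N7 bears a methyl group and a formal positive charge, and the terminal oxygen O6 bears a formal negative charge. In the alkyne `C1CC1[C:3]#[CH:4]` the carbon C3 bears a cyclopropyl group and the terminal carbon C4 bears a hydrogen. Three atoms of the first partner, C2, N7 and O6, and two of the second, C3 and C4, take part.

Two orientations are open. The first is `C/[N+:7]([O-:6])=[CH:2]/c1ccccc1Cl.C1CC1[C:3]#[CH:4]>>C[N:7]1[O:6][CH:4]=[C:3](C2CC2)[C@@H:2]1c1ccccc1Cl`, the substituted carbon at carbon path: C2-C3 and O6-C4 form, and the cyclopropyl-bearing C3 ends up bonded to C2. The second is `C/[N+:7]([O-:6])=[CH:2]/c1ccccc1Cl.C1CC1[C:3]#[CH:4]>>C[N:7]1[O:6][C:3](C2CC2)=[CH:4][C@@H:2]1c1ccccc1Cl`, the substituted carbon at oxygen path: C2-C4 and O6-C3 form, and C3 ends up bonded to O6. On both paths, C2-N7 drops to a single bond and C3-C4 drops to a double bond. On both paths the reacting atoms form a ring of five atoms at the transition state.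

From the structures alone, two effects would be expected to point the same way. The forecaster reasoned that the ortho chlorine and the methyl group on N7 would leave little room around C2. The forecaster expected that bringing C3 up to C2 would force the cyclopropyl group against that aryl-bearing carbon. It reasoned that the bare C4 would reach C2 at small cost, and that the small oxygen end would accept C3 easily. The forecaster also argued that a cyclopropyl group would stabilize positive character on the carbon bearing it. It reasoned that O6 would attack as the more nucleophilic end, and that its partner carbon would take on some positive charge. That charge should sit best on C3, and C4 should pair naturally with C2 as the more exposed end. The forecaster expected that the substituted carbon at oxygen path would have the lower barrier. The forecaster reasoned that an alkyl-substituted alkyne would not be strongly polarized, and it expected that the gap would be moderate.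

Here the level is ωB97M-V/def2-TZVP//B3LYP-D3(BJ)/def2-SVP in the gas phase, energies are told in electronic energy and a barrier is measured from the separated molecules, save where something else is named. As to the direction, the blind forecast that the substituted carbon at oxygen path would have the lower barrier holds: the barrier in electronic energy above the separated molecules at ωB97M-V/def2-TZVP//B3LYP-D3(BJ)/def2-SVP in the gas phase on the substituted carbon at oxygen path, 14.0 kcal/mol, is lower than that on the substituted carbon at carbon path, 15.5 kcal/mol. The blind forecast of 2.5 kcal/mol for the gap by which the substituted carbon at oxygen path would lie below the other, both barriers taken in electronic energy above the separated molecules at ωB97M-V/def2-TZVP//B3LYP-D3(BJ)/def2-SVP in the gas phase, came out 1.0 kcal/mol too large, which counts as a hit.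

The geometry of each saddle point comes next. For the substituted carbon at carbon path the optimised structure has 2.23 Å for C2-C3 and 2.02 Å for O6-C4 at the transition state of the substituted carbon at carbon path. The substituted carbon at oxygen path has 2.16 Å for C2-C4 and 2.13 Å for O6-C3 at the transition state of the substituted carbon at oxygen path.

With both saddle points described, the two barriers can be set side by side. In the calculation, the substituted carbon at oxygen path is favoured over the substituted carbon at carbon path, of the paths computed, and the barrier in electronic energy above the separated molecules at ωB97M-V/def2-TZVP//B3LYP-D3(BJ)/def2-SVP in the gas phase of the substituted carbon at oxygen path lies 1.5 kcal/mol below that of the substituted carbon at carbon path.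

What sets the two transition states apart is the next question, beginning with the state of the forming bonds. The bond orders are of Wiberg's kind, in the IAO basis, at B3LYP-D3(BJ)/def2-SVP. At the transition state of the substituted carbon at carbon path, O6-C4 and C2-C3 are about equally far along. For the progress of these bonds on each path, the mean share of their change in bond order that the two forming bonds have made at the transition state of the substituted carbon at carbon path, 34%, and that at the transition state of the substituted carbon at oxygen path, 32%, are about the same. As for the balance between the two forming bonds, the synchronicity at the transition state of the substituted carbon at oxygen path, 0.90, is smaller than that at the transition state of the substituted carbon at carbon path, 0.98. Placed on the way from the separated molecules to the ring, the transition state is early in both paths.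

The two closures give isomeric rings, one with C3 bonded to C2 and the other with C3 bonded to O6. For these two products, the reaction energy in electronic energy between the separate, relaxed molecules of the two sides at ωB97M-V/def2-TZVP//B3LYP-D3(BJ)/def2-SVP in the gas phase on the substituted carbon at oxygen path, -49.7 kcal/mol, is lower than that on the substituted carbon at carbon path, -47.4 kcal/mol. One further pair of barriers remains, and the barrier in electronic energy above the separated molecules at B3LYP-D3(BJ)/def2-SVP in the gas phase on the substituted carbon at carbon path, 10.7 kcal/mol, and that on the substituted carbon at oxygen path, 10.2 kcal/mol, are about the same.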